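Start with what sits on the atoms that are going to react, and read it off the drawing with me. In `COC(=O)C[N+:9](=[CH2:5])[O-:4]` you see C5, a bare methylene end, double-bonded to N9. N9 also carries O4 and a methylene group that leads on to the ester group. In `CO/[CH:1]=[CH:2]/C` the double bond joins C1 and C2, with the methoxy group on C1 and the methyl group on C2. Now write the step out: `COC(=O)C[N+:9](=[CH2:5])[O-:4].CO/[CH:1]=[CH:2]/C>>COC(=O)C[N:9]1[CH2:5][C@@H:1](OC)[C@H:2](C)[O:4]1`. As drawn, from left to right, this step is a 1,3-dipolar cycloaddition of a nitrone to an alkene.

What happens to the bonds? C5-C1 forms and O4-C2 forms. C5-N9 drops to a single bond, and so does C1-C2. The product is a five-membered ring made of N9, C5, C1, C2 and O4. The path you are following runs through the exo transition state. Endo and exo go by the alkene's methyl group here, and not by its ether group.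

What should the barrier be? From the structures one would expect the unsubstituted carbon C5 and the electron-rich alkene to keep it in check. And the energy of reaction? The forecaster reasoned that two pi bonds would become two sigma bonds. That should make the step strongly downhill. The methoxy oxygen would lose its conjugation with the alkene, and that should temper the release slightly.

Now to the calculation. What follows is electronic energy at ωB97M-V/def2-TZVP on geometries from B3LYP-D3(BJ)/def2-SVP in the gas phase, with each barrier counted from the separated molecules, wherever nothing else is named. The climb comes out as a barrier of 14.0 kcal/mol above the separated molecules, in electronic energy at ωB97M-V/def2-TZVP//B3LYP-D3(BJ)/def2-SVP in the gas phase. The blind forecast of 12.0 kcal/mol for the barrier in electronic energy above the separated molecules at ωB97M-V/def2-TZVP//B3LYP-D3(BJ)/def2-SVP in the gas phase came out 2.0 kcal/mol too low, which counts as a hit.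

From where do you count, though? The two partners can also sit together as a complex, and that gives you a second zero. Measured from there, the same saddle point stands at a barrier of 17.9 kcal/mol above the complex of the two partners, in electronic energy at ωB97M-V/def2-TZVP//B3LYP-D3(BJ)/def2-SVP in the gas phase.

Next, keep the geometries and change the level. The barrier in electronic energy above the separated molecules in the gas phase, always with the saddle point and the minima on both sides as optimised at B3LYP-D3(BJ)/def2-SVP, comes to 6.6 kcal/mol at B3LYP-D3(BJ)/def2-SVP, 6.6 kcal/mol at B3LYP-D3(BJ)/6-31G(d), 15.0 kcal/mol at M06-2X/def2-TZVP, 12.3 kcal/mol at PBE0-D3(BJ)/def2-TZVP and 14.0 kcal/mol at ωB97M-V/def2-TZVP. Now compare each with the level of the geometries. Going from B3LYP-D3(BJ)/def2-SVP to B3LYP-D3(BJ)/6-31G(d)//B3LYP-D3(BJ)/def2-SVP, in electronic energy in the gas phase, moves the barrier, counted from the separated molecules, by 0.0 kcal/mol: the two values count as about the same. Then, going from B3LYP-D3(BJ)/def2-SVP to M06-2X/def2-TZVP//B3LYP-D3(BJ)/def2-SVP, in electronic energy in the gas phase, raises the barrier, counted from the separated molecules, by 8.4 kcal/mol. And going from B3LYP-D3(BJ)/def2-SVP to PBE0-D3(BJ)/def2-TZVP//B3LYP-D3(BJ)/def2-SVP, in electronic energy in the gas phase, raises the barrier, counted from the separated molecules, by 5.7 kcal/mol.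

What about the medium? You have two solvents here, each with two continuum models. At B3LYP-D3(BJ)/def2-SVP, in electronic energy, a conductor-like polarizable continuum model of acetonitrile in place of the gas phase raises the barrier, counted from the separated molecules, by 4.3 kcal/mol, and at B3LYP-D3(BJ)/def2-SVP, in electronic energy, the SMD (solvation model based on density) continuum model of acetonitrile in place of the gas phase raises the barrier, counted from the separated molecules, by 4.1 kcal/mol. At B3LYP-D3(BJ)/def2-SVP, in electronic energy, a conductor-like polarizable continuum model of toluene in place of the gas phase raises the barrier, counted from the separated molecules, by 2.3 kcal/mol, and at B3LYP-D3(BJ)/def2-SVP, in electronic energy, the SMD (solvation model based on density) continuum model of toluene in place of the gas phase raises the barrier, counted from the separated molecules, by 2.6 kcal/mol.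

Where does the step lead? The path ends with a -31.6 kcal/mol reaction energy between the minima at the two ends of the path, in electronic energy at ωB97M-V/def2-TZVP//B3LYP-D3(BJ)/def2-SVP in the gas phase. The geometry's own level gives a -25.3 kcal/mol reaction energy between the minima at the two ends of the path, in electronic energy at B3LYP-D3(BJ)/def2-SVP in the gas phase. The free molecules give a -35.5 kcal/mol reaction energy between the separate, relaxed molecules of the two sides, in electronic energy at ωB97M-V/def2-TZVP//B3LYP-D3(BJ)/def2-SVP in the gas phase. The blind forecast of -35.0 kcal/mol for the reaction energy in electronic energy between the separate, relaxed molecules of the two sides at ωB97M-V/def2-TZVP//B3LYP-D3(BJ)/def2-SVP in the gas phase came out 0.5 kcal/mol too high, which counts as a hit.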